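`C1CCC(/[CH:1]=[CH:9]\[CH2:7][O:8][C:6]#[N:4])C1`

A: Take the ring of six reacting atoms at the saddle point, C1, C9, C7, O8, C6 and N4, in this step: `C1CCC(/[CH:1]=[CH:9]\[CH2:7][O:8][C:6]#[N:4])C1>>C1CCC([C@@H:1]([N:4]=[C:6]=[O:8])[CH:9]=[CH2:7])C1`.

B: Read it off the drawing for me. What has to change?

A: In the reactant, O8 is bonded to C7 and to C6, C6 is joined to N4 by a triple bond, and C1 and C9 share a double bond. On the product side, N4-C1 forms as the new bond and O8-C7 breaks. C7-C9 rises to a double bond, and C9-C1 drops to a single bond. C6-O8 rises to a double bond, and N4-C6, triple in the reactant, is drawn double in the product.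

B: And the five-membered carbon ring?

A: It is attached to C1 in both structures, and no bond in it changes as drawn.

A: As drawn, from left to right, this step is a [3,3]-sigmatropic rearrangement of an allylic cyanate or thiocyanate to an isocyanate or isothiocyanate.

B: Where was the saddle point found?

A: The saddle point and the minima on both sides were optimised at B3LYP-D3(BJ)/def2-SVP in the gas phase. The other two levels, PBE0-D3(BJ)/def2-SVP and ωB97M-V/def2-TZVP, are single points on those geometries.

B: Then two questions stay open. What does going to PBE0-D3(BJ)/def2-SVP do to the barrier? And what does going to ωB97M-V/def2-TZVP do to it?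

A: The convention comes first. Read every energy as electronic energy at B3LYP-D3(BJ)/def2-SVP in the gas phase unless the sentence names something else, and every barrier as measured from the reactant at its lowest located minimum.

B: Agreed. Now the levels in turn.

A: Set against B3LYP-D3(BJ)/def2-SVP, PBE0-D3(BJ)/def2-SVP//B3LYP-D3(BJ)/def2-SVP raises the barrier, counted from the reactant at its lowest located minimum, by 3.4 kcal/mol, both in electronic energy in the gas phase.

B: The next name differs in both functional and basis set. What does that level do?

A: Set against B3LYP-D3(BJ)/def2-SVP, ωB97M-V/def2-TZVP//B3LYP-D3(BJ)/def2-SVP raises the barrier, counted from the reactant at its lowest located minimum, by 4.0 kcal/mol, both in electronic energy in the gas phase.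

B: Those are the shifts. What are the barriers themselves?

A: The barrier in electronic energy above the reactant at its lowest located minimum in the gas phase, always with the saddle point and the minima on both sides as optimised at B3LYP-D3(BJ)/def2-SVP, comes to 15.0 kcal/mol at B3LYP-D3(BJ)/def2-SVP, 18.4 kcal/mol at PBE0-D3(BJ)/def2-SVP and 19.0 kcal/mol at ωB97M-V/def2-TZVP.

B: Now the product end of the step, with the isocyanate group in place. What is the reaction energy?

A: The calculation puts the step at a -30.2 kcal/mol reaction energy in electronic energy between the reactant and the product, each at its lowest located minimum at B3LYP-D3(BJ)/def2-SVP in the gas phase.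

B: And on the single points?

A: The first of them comes to a -32.1 kcal/mol reaction energy in electronic energy between the reactant and the product, each at its lowest located minimum at PBE0-D3(BJ)/def2-SVP//B3LYP-D3(BJ)/def2-SVP in the gas phase. The second comes to a -27.0 kcal/mol reaction energy in electronic energy between the reactant and the product, each at its lowest located minimum at ωB97M-V/def2-TZVP//B3LYP-D3(BJ)/def2-SVP in the gas phase.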